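Let us start with what stands on the board. The reactant `C[N:9]1[C:8](=O)[O:7][C:1]1=O` is a ring of four atoms: N9, C8, O7 and C1. N9 carries a methyl group. C8 and C1 each carry a carbonyl oxygen outside the ring, and each of them sits between N9 and O7. The products are `C[N:9]=[C:8]=O` and `O=[C:1]=[O:7]`, so the ring is cut into two pieces.

Which bonds have to go? N9-C1 breaks, and across the ring C8-O7 breaks. The other two ring bonds stay with the fragments. In the drawn products N9-C8 rises to a double bond, and C1-O7 rises to a double bond as well. At the saddle point the reacting atoms form a ring of four atoms.

We have one set of optimised structures, the saddle point and the minima on both sides, found at B3LYP-D3(BJ)/def2-SVP. The other levels are single points on those structures. How high is the barrier at each of them? How much does the number differ between one of these levels and the geometry's own?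

Before we write any energy on the board, the convention: what follows is electronic energy at B3LYP-D3(BJ)/def2-SVP in the gas phase wherever nothing else is named, with each barrier counted from the minimum at the reactant end of the path.

We take the levels by name, one after another. In the calculation, keeping the structures of the saddle point and of the minima on both sides as B3LYP-D3(BJ)/def2-SVP gave them, the barrier in electronic energy above the minimum at the reactant end of the path in the gas phase is 19.4 kcal/mol at B3LYP-D3(BJ)/def2-SVP, 20.0 kcal/mol at B3LYP/def2-SVP, 22.4 kcal/mol at M06-2X/def2-TZVP and 21.5 kcal/mol at ωB97M-V/def2-TZVP.

Next we write the reaction energies, in the same order of levels. On the optimised structures' own level the step has a reaction energy of -14.6 kcal/mol in electronic energy between the minima at the two ends of the path at B3LYP-D3(BJ)/def2-SVP in the gas phase. The second entry is a reaction energy of -15.1 kcal/mol in electronic energy between the minima at the two ends of the path at B3LYP/def2-SVP//B3LYP-D3(BJ)/def2-SVP in the gas phase. Then comes a reaction energy of -13.9 kcal/mol in electronic energy between the minima at the two ends of the path at M06-2X/def2-TZVP//B3LYP-D3(BJ)/def2-SVP in the gas phase. The fourth entry is a reaction energy of -12.6 kcal/mol in electronic energy between the minima at the two ends of the path at ωB97M-V/def2-TZVP//B3LYP-D3(BJ)/def2-SVP in the gas phase.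

What remains are the shifts of the barrier against the geometry's own level. For this saddle point, going from B3LYP-D3(BJ)/def2-SVP to B3LYP/def2-SVP//B3LYP-D3(BJ)/def2-SVP, in electronic energy in the gas phase, moves the barrier, counted from the minimum at the reactant end of the path, by 0.7 kcal/mol, which counts as about the same. With the next name on the board, going from B3LYP-D3(BJ)/def2-SVP to M06-2X/def2-TZVP//B3LYP-D3(BJ)/def2-SVP, in electronic energy in the gas phase, raises the barrier, counted from the minimum at the reactant end of the path, by 3.0 kcal/mol. And for the remaining one, going from B3LYP-D3(BJ)/def2-SVP to ωB97M-V/def2-TZVP//B3LYP-D3(BJ)/def2-SVP, in electronic energy in the gas phase, raises the barrier, counted from the minimum at the reactant end of the path, by 2.2 kcal/mol.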